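What sits on or next to the reacting atoms in `C[C:9](=[O:7])[CH:4]=[C:3]=[O:10].CC(C)(C)[CH:1]=[O:5]>>CC(C)(C)[C@@H:1]1[O:7][C:9](C)=[CH:4][C:3](=[O:10])[O:5]1`?

The step drawn here, read from left to right, is a [4+2] cycloaddition of an alpha-oxoketene with a carbonyl compound to a 1,3-dioxin-4-one.

What are the two molecules on the left? In `C[C:9](=[O:7])[CH:4]=[C:3]=[O:10]`, C9 is a ketone carbon that carries a methyl group and is double-bonded to O7. C4 bears one hydrogen, and C3 is the ketene carbon, with O10 double-bonded to it. In `CC(C)(C)[CH:1]=[O:5]`, an aldehyde, C1 carries one hydrogen and a tert-butyl group and is double-bonded to O5.

What stands on the right? The product `CC1=CC(=O)O[C@H](C(C)(C)C)O1` is a single molecule, and it holds a six-membered ring.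

Which bonds are new? O7-C1 forms, and C3-O5 forms.

Which bonds are gone? No atom leaves either molecule, and every bond drawn on the left survives in some order. O7-C9 drops to a single bond, C4-C3 drops to a single bond, and C1-O5 drops to a single bond. C9-C4 rises to a double bond.

What do the reacting atoms have become? C1, bonded to both O5 and O7, is an acetal carbon and a stereocentre, drawn with one configuration. C3 is the carbonyl carbon of an ester group, and O10 is its carbonyl oxygen. C9, which bears O7 and the methyl group, is one end of a carbon-carbon double bond.

A single level serves throughout, B3LYP-D3(BJ)/def2-SVP in the gas phase, for geometries and harmonic frequencies too; both reaction energies are differences between the separate, relaxed molecules of the two sides, product side less reactant side; in this class two molecules become one; free energies are for ideal gases at 298.15 K, each species at 1 atm. In electronic energy the reaction energy is -35.1 kcal/mol, in free energy -14.8 kcal/mol: this step's correction comes to +20.3 kcal/mol. +16.4 kcal/mol is the entropy term by itself: two freely moving molecules have become one, which trades translation and rotation for vibration; the rest of the correction, +3.9 kcal/mol, is zero-point energy and thermal enthalpy. Over 22,021 computed steps of every class in which two molecules become one (up to 28 non-hydrogen atoms), the correction has a median of +18.1 kcal/mol, and four in five lie between +16.1 kcal/mol and +19.7 kcal/mol; a step of an unknown class can go by this: add 18.1 kcal/mol to its electronic reaction energy, give or take 2.0 kcal/mol. That margin comes from the classes counted, most of them cycloadditions, and does not hold for every class: many steps that join two molecules add only about 15 kcal/mol. Among 473 counted steps of this class the median correction is +19.7 kcal/mol; +18.8 kcal/mol to +20.5 kcal/mol holds four in five; this step's own correction lies inside that range. To estimate the reaction energy in free energy of a further step of this class, add 19.7 kcal/mol to its electronic reaction energy and allow 0.9 kcal/mol, as far as that range reaches from the median; both margins are on the correction between the two kinds of energy, neither on the level's own error. For this step the coarser estimate is -17.0 kcal/mol, the computed value -14.8 kcal/mol: 2.2 kcal/mol away, outside the coarser rule's margin of 2.0 kcal/mol. The class's rule yields -35.1 kcal/mol plus 19.7 kcal/mol, that is -15.4 kcal/mol, and leaves 0.6 kcal/mol to the computed -14.8 kcal/mol: inside the class's margin of 0.9 kcal/mol; on this step the class's rule is the closer of the two.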